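The molecule `CC(=O)/[CH:7]=[N+:4](/C)[CH2-:3]` is an azomethine ylide. It has an acetyl group on C7, a methyl group on N4 and a methylene end at C3. The first alkene, `O=[N+]([O-])[CH:9]=[CH2:6]`, has a nitro group on C9 and a methylene end at C6. The second alkene, `C[Se][CH:9]=[CH2:6]`, has a methylseleno group on C9 and again a methylene end at C6. Nothing else differs between the two reactions.

What happens to these atoms? The nitro member runs as `CC(=O)/[CH:7]=[N+:4](/C)[CH2-:3].O=[N+]([O-])[CH:9]=[CH2:6]>>CC(=O)[C@@H:7]1[N:4](C)[CH2:3][C@@H:9]([N+](=O)[O-])[CH2:6]1`. Two bonds form in each member: C7-C6 and C3-C9. The methylseleno member ends in `C[Se][C@H:9]1[CH2:6][C@H:7]([C:2](C)=O)[N:4](C)[CH2:3]1`. Both products are five-membered rings that hold one nitrogen. The group that varies stands on C9, an atom that gains a bond.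

How much should that one group matter? The forecaster reasoned that the ylide would push electrons into the empty orbital of the alkene. The forecaster argued that the barrier would depend most of all on how electron-poor the alkene was. It reasoned that the nitro group would drain electron density from the double bond and lower that empty orbital. The forecaster thought that selenium would donate through its lone pairs and do little to lower the orbital. The forecaster expected the nitro member to have the lower barrier, by a gap typical of a strong acceptor set against a weak donor. Energies are given in electronic energy at ωB97M-V/def2-TZVP//B3LYP-D3(BJ)/def2-SVP in the gas phase, unless something else is named, and a barrier is counted from the separated molecules. On the order of the two members, the blind forecast that the nitro member would have the lower barrier holds: the barrier in electronic energy above the separated molecules at ωB97M-V/def2-TZVP//B3LYP-D3(BJ)/def2-SVP in the gas phase for the methylseleno member, 3.7 kcal/mol, is higher than that for the nitro member, -5.0 kcal/mol. The blind forecast of 8.0 kcal/mol for the gap by which the nitro member would lie below the other, both barriers taken in electronic energy above the separated molecules at ωB97M-V/def2-TZVP//B3LYP-D3(BJ)/def2-SVP in the gas phase, came out 0.7 kcal/mol too small, which counts as a hit. Between the two groups on C9, the barrier in electronic energy above the separated molecules at ωB97M-V/def2-TZVP//B3LYP-D3(BJ)/def2-SVP in the gas phase of the methylseleno member lies 8.7 kcal/mol above that of the nitro member.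

How do the new bonds stand at each transition state? The group stands on C9. The next bond to ask about is C3-C9. C3-C9 at the transition state of the methylseleno member, 2.28 Å, is shorter than that bond at the transition state of the nitro member, 2.45 Å. The other new bond, C7-C6, ends on the methylene carbon of the alkene. C7-C6 at the transition state of the methylseleno member, 2.42 Å, is longer than that bond at the transition state of the nitro member, 2.24 Å. Within each member, C7-C6 at the transition state of the nitro member, 2.24 Å, is shorter than C3-C9, 2.45 Å, while C7-C6 at the transition state of the methylseleno member, 2.42 Å, is longer than C3-C9, 2.28 Å.

What charge sits on the carbons that gain bonds? By bond order is meant the Wiberg bond order in the IAO basis, by charge the IAO charge, at B3LYP-D3(BJ)/def2-SVP. C9 carries the group that varies. The charge on C9 at the transition state of the nitro member, -0.16 e, is more positive than that at the transition state of the methylseleno member, -0.30 e. The other alkene carbon is C6. The charge on C6 at the transition state of the methylseleno member, -0.29 e, is more negative than that at the transition state of the nitro member, -0.26 e. The acetyl group stands on C7. The charge on C7 at the transition state of the nitro member, -0.17 e, and that at the transition state of the methylseleno member, -0.17 e, are about the same.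

Where on the path do the two transition states stand? The transition state is early in both members.

Where does the step end? The reaction energy in electronic energy between the separate, relaxed molecules of the two sides at ωB97M-V/def2-TZVP//B3LYP-D3(BJ)/def2-SVP in the gas phase for the nitro member, -58.9 kcal/mol, is lower than that for the methylseleno member, -56.3 kcal/mol.

In this pair, which bond distance at the transition state goes with the barrier?

In this pair the lower barrier in electronic energy above the separated molecules at ωB97M-V/def2-TZVP//B3LYP-D3(BJ)/def2-SVP in the gas phase goes with the shorter C7-C6 distance at the transition state.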